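`[Pd+:6]<-1([CH2:1][CH2:4]c2c(cccc2)C[C@@H](C)C2NCCN=2)<-[P:5](c2ccccc2[P:3]1(C)C)(C)C`

On both sides of this step the aryl ring on C4 stays put, along with the chain on its neighbouring ring carbon, the methyl-bearing stereocentre in that chain, and the five-membered ring with two nitrogens at the chain's end. Here is the step: `[Pd+:6]<-1([CH2:1][CH2:4]c2c(cccc2)C[C@@H](C)C2NCCN=2)<-[P:5](c2ccccc2[P:3]1(C)C)(C)C>>[PdH+:6]<-1<-2(<-[CH:4](=[CH2:1]2)c2c(C[C@@H](C)C3=NCCN3)cccc2)<-[P:5](c2c([P:3]1(C)C)cccc2)(C)C`. A neural network potential named OrbMol v2 yielded both energies and geometries. Reading the metal first: C1 is the alkyl carbon on Pd6, and next door C4 holds H4 and the aryl ring. The step is the loss of a beta hydrogen from a cationic palladium alkyl to the metal. As drawn, Pd6-H4 forms, and C4-H4 breaks; C4 joins Pd6 as part of the bound alkene. At the start Pd6 bears bis(dimethylphosphino)benzene. At the start H4 and C4 are held by Pd6 in an agostic contact, which the drawing does not show. The complex carries one positive charge overall, and the counterion was left out. On Pd6, C1 lies opposite P3 at the start and the former H4 opposite P5 at the end; rearranged forms were not examined.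

The forecast came blind: the forecaster saw the kind of step, the drawing and a short note on the start, and no number. The forecaster began from the tight side-on contact, reasoned that the stretched bond left little to reorganise, and settled on a small barrier, well below that of an unassisted alkyl. The cationic metal looked poor enough to favour the agostic hold, yet both donating phosphorus atoms seemed to make Pd6 rich enough to push back into the forming alkene and accept a hydride. Placing the hydride opposite P5 looked costly, a strong donor facing another strong donor, while the alkene taking over from the alkyl opposite P3 seemed to relieve some strain. The aryl ring on C4 counted as a help to the product through conjugation with the new double bond, limited by the twist from its ortho substituent, and the pendant ring was set aside as too far from the metal to matter. The forecaster therefore placed the product slightly uphill of the agostic minimum and the saddle a little above it, late and product-like in shape.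

Now the calculation. OrbMol v2 aims to copy ωB97M-V/def2-TZVPD; a small network trained at this level on like steps corrected the electronic energies. Electronic energies hold no zero-point energy, and a hydrogen moves in this step. The scale is gas-phase electronic energy, from the first minimum. The path makes a climb of 9.8 kcal/mol to the saddle point. The barrier belongs to one initial conformer. For the barrier the guess came to 5.0 kcal/mol, 4.8 kcal/mol too low. The step ends 6.7 kcal/mol above its start. The forecast of 3.0 kcal/mol for end minus start proved 3.7 kcal/mol too low.

Where does the saddle sit along the path of the hydrogen? In the reactant form C4-H4 is 1.15 Å, at the saddle point 1.77 Å. For C4-H4 at the saddle the guess came to 1.62 Å, 0.15 Å too short. Pd6-H4 is 1.59 Å at the saddle point and 1.58 Å in the product form. The guess for Pd6-H4 at the transition state, 1.61 Å, ended up 0.02 Å too long.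

What do the carbons of the forming alkene do on the metal? In the reactant form Pd6-C4 is 2.40 Å, at the transition state 2.28 Å. Pd6-C1 is 2.15 Å at the transition state, against 2.03 Å in the reactant form and 2.30 Å in the product form. C1-C4 runs from 1.51 Å through 1.41 Å at the saddle point to 1.36 Å.

And what about the phosphorus arms? Pd6-P5 reads 2.31 Å at the saddle, against 2.22 Å in the reactant form and 2.35 Å in the product form. Pd6-P3 moves from 2.35 Å through 2.28 Å in the transition state to 2.24 Å.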